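The forecaster could see the structures of the two partners and of the product, the bonds that change, the level and the medium; no number of the calculation was open to it. The reaction as drawn is `COC(OC)[C:5]#[N+:6][S-:7].C[C:1]#[C:9]C(F)F>>COC(OC)[c:5]1[n:6][s:7][c:1](C)[c:9]1C(F)F`. The step drawn here, read from left to right, is a 1,3-dipolar cycloaddition of a nitrile sulfide to an alkyne. Partner A is `COC([C:5]#[N+:6][S-:7])OC`, which bears C5, N6 and S7, and partner B is `C[C:1]#[C:9]C(F)F`, which bears C1 and C9. In the drawing, C5 carries the dimethoxymethyl group and N6 links C5 to S7. On the other partner, C1 carries a methyl group and C9 carries the difluoromethyl group. Two bonds form, C5-C9 and S7-C1. The product holds a five-membered ring with one sulfur, one nitrogen and three carbon atoms.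

The forecaster reasoned that no bond would break in this step. It thought that the activation would come only from bending the linear dipole and the linear alkyne and from repulsion between the approaching pi systems. The forecaster judged the nitrile sulfide to be a reactive, high-energy dipole. It also judged the alkyne to be moderately activated by its fluorinated group, and it reasoned from these two points to a figure for the barrier. The forecaster expected C5-C9 to be the shorter of the two contacts, mistaking C5 for the nucleophilic end of the dipole, which in a nitrile sulfide is the sulfur, and taking C9 to be made electrophilic by the difluoromethyl group. The forecaster reasoned that the long bonds of a large, soft sulfur atom would leave the S7-C1 contact noticeably longer. The forecaster reasoned that a strongly exothermic closure of the new ring would bring on the transition state while both new bonds were still long. It expected the partners to be only slightly bent at that point. The forecaster concluded that the transition state would lie early on the path.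

The question now turns to the computed path and its energies. Unless the sentence names something else, read every energy as electronic energy at ωB97M-V/def2-TZVP on geometries from B3LYP-D3(BJ)/def2-SVP in the gas phase and every barrier as measured from the complex of the two partners. The search ends at a saddle point with a single imaginary frequency of 300i cm-1, and the path runs in one stage. The climb to that saddle point comes out as a 14.6 kcal/mol barrier at ωB97M-V/def2-TZVP//B3LYP-D3(BJ)/def2-SVP in the gas phase, in electronic energy, above the complex of the two partners. The blind forecast of 13.0 kcal/mol for the barrier in electronic energy above the complex of the two partners at ωB97M-V/def2-TZVP//B3LYP-D3(BJ)/def2-SVP in the gas phase came out 1.6 kcal/mol too low, which counts as a hit. The step as a whole comes to a -83.5 kcal/mol reaction energy at ωB97M-V/def2-TZVP//B3LYP-D3(BJ)/def2-SVP in the gas phase, in electronic energy, between the minima at the two ends of the path. Turning to the frontier orbitals of the separate partners, the gap from the HOMO of partner B to the LUMO of partner A at B3LYP-D3(BJ)/def2-SVP, 7.2 eV, is larger than the gap from the HOMO of partner A to the LUMO of partner B at B3LYP-D3(BJ)/def2-SVP, 6.2 eV.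

What does the saddle point look like? The optimised structure has a C5-C9 distance of 2.34 Å at the transition state, set beside a C5-C9 distance of 1.44 Å at the product end of the path. The blind forecast of 2.20 Å for C5-C9 at the transition state came out 0.14 Å too short, which counts as a hit. At the sulfur end, the structure has an S7-C1 distance of 2.79 Å, set beside an S7-C1 distance of 1.73 Å at the product end of the path. The blind forecast of 2.55 Å for S7-C1 at the transition state came out 0.24 Å too short.

How far have the electrons moved at this point? Charges are IAO charges and bond orders are Wiberg bond orders in the IAO basis, at B3LYP-D3(BJ)/def2-SVP. Between the partners, partner A has given up 0.05 e of charge at the transition state, and partner B has taken up 0.05 e of charge at the transition state. At sulfur, the path sets S7 with a charge of -0.11 e at the reactant end of the path beside S7 with a charge of 0.01 e at the transition state. The bonds in the ring under construction show C5-C9 with a bond order of 0.22 and S7-C1 with a bond order of 0.21, next to C5-N6 with a bond order of 2.23 and C9-C1 with a bond order of 2.54. In the motion across the saddle point, C5-C9 makes up 70% of the stretching of the two forming bonds in the imaginary mode, and S7-C1 makes up 30% of the stretching of the two forming bonds in the imaginary mode. On the scale of bond order, C5-C9 stands at 18% of its change in bond order at the transition state, and S7-C1 stands at 17% of its change in bond order. C5-C9 and S7-C1 are about equally far along at the transition state. The two forming bonds have made 17% of their change in bond order on average at the transition state. The blind forecast that the transition state would be early holds: this is an early transition state.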